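`Brc1ccc([C@H:1]2[CH:5]=[CH:4][CH2:7]2)cc1>>Brc1ccc(/[CH:1]=[CH:5]/[CH:4]=[CH2:7])cc1`

`CC(C)(C)O[C@H:1]1[CH:5]=[CH:4][CH2:7]1>>CC(C)(C)O/[CH:1]=[CH:5]/[CH:4]=[CH2:7]`

The two reactions drawn here belong to one class: read from left to right, each is an electrocyclic ring opening of a cyclobutene.

What stays the same in the 4-bromophenyl member and the tert-butoxy member: the ring and the bond changes, so I note those once. Each reactant is a cyclobutene, a four-membered carbon ring with one double bond and one substituent. Going round the ring, C1 carries the group, C5 and C4 share the double bond, and C7 is the methylene carbon bonded to C1. C1-C7 breaks; this is the single bond between the substituted ring carbon and the methylene. No bond forms between atoms that were unconnected in the reactant. C1-C5 rises to a double bond. C4-C7 rises to a double bond. C5-C4 drops to a single bond. The open chain runs C1, C5, C4, C7, with C7 as a terminal methylene.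

The one change between the members is the group on C1, so it sits directly on an atom of the breaking bond. In the 4-bromophenyl member, a carbon of the benzene ring is bonded to C1, with bromine para to that carbon. In the tert-butoxy member, oxygen is bonded to C1, and that oxygen carries the tert-butyl group. The products are open-chain dienes with the group still on C1 and C1-C5 drawn trans: an aryl diene from the 4-bromophenyl member, a dienyl ether from the tert-butoxy member.

Which barrier is the lower is said only for gaps over 1.0 kcal/mol; the two barriers have the same kind of zero: the reactant at its lowest located minimum; both media use one set of geometries, optimised in the gas phase; the kind of energy and the level stay the same throughout: electronic energy, at B3LYP-D3(BJ)/def2-SVP.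

The barriers in the gas phase are 27.3 kcal/mol for the 4-bromophenyl member and 23.4 kcal/mol for the tert-butoxy member, a gap of 3.9 kcal/mol with the tert-butoxy member as the lower.

The 4-bromophenyl member's barrier stands at 27.3 kcal/mol and the tert-butoxy member's at 23.3 kcal/mol in a conductor-like polarizable continuum model of toluene; the gap is 4.0 kcal/mol, and the lower barrier is the tert-butoxy member's.

With the change of medium the 4-bromophenyl member's barrier moves by 0.0 kcal/mol and the tert-butoxy member's by -0.1 kcal/mol; taken as the tert-butoxy member's barrier less the 4-bromophenyl member's, the gap is -3.9 kcal/mol in the gas phase and -4.0 kcal/mol in the conductor-like model of toluene, a move of 0.1 kcal/mol.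

Over 177 counted pairs, made of 120 reactions of this class, by size, the median move is 0.1 kcal/mol for a barrier and 0.1 kcal/mol for a gap, and eight gaps of ten move by 0.2 kcal/mol or less; of the 110 pairs whose gap is called in the gas phase, the order in the conductor-like model of toluene is the same in 108, the reverse in none and too close to call in 2; this pair is among those counted.

With a further pair of the class in view, the estimate of the gap in the conductor-like model of toluene is the gap in the gas phase, to within 0.2 kcal/mol in eight cases of ten; a barrier's own median move, 0.1 kcal/mol, does not exceed a gap's 0.1 kcal/mol; the 0.2 kcal/mol comes from the spread of the gaps' moves and says nothing of the error of the continuum model.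

For this pair the gap's move is 0.1 kcal/mol: within the 0.2 kcal/mol that covers eight cases of ten; the pair's order holds: the tert-butoxy member has the lower barrier in the gas phase and in the conductor-like model of toluene.

How often such an estimate holds was counted on some computed cases of the class; for further cases it may hold less often.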